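Start with what the forecaster could see, and what not. It had the two drawn molecules, the list of bonds that change, and the note that the reacting atoms close a ring of six atoms in an exo arrangement, with the ester carbonyl group s-cis to the reacting double bond beside it. It had no energy, no length and no bond order. You are in the same position for the next few minutes.

Who are the players? In the naming used from here on, partner A is `[cH:3]1[cH:2][cH:4]o[cH:8]1`, which bears C2, C3, C4 and C8, and partner B is `[CH2:1]=[C:7](F)C(=O)OC`, which bears C1 and C7. Read the labels with me. In partner A the ring oxygen is joined to C4 and to C8, and C2 and C3 lie between these two carbons. In partner B, C1 is the methylene end of the double bond, and C7 bears the fluorine and the ester group. Two bonds form: C4-C1 is a new bond, and C8-C7 is a new bond. In the drawn product C2-C3 rises to a double bond, while C1-C7 drops to a single bond. The oxygen ends up as a bridge across the new ring.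

What did the forecaster make of this? The forecaster reasoned that C1 is an open methylene carbon and the end at which the fluorine and the ester group build up electron deficiency (probably a mistake as to the fluorine, which is a π donor toward C1). It expected C4 to come close to C1 for that reason. The forecaster argued that C7 is loaded with two substituents, so it expected C8 to stay further from C7 at the saddle point. On the energy, the forecaster thought that partner A is a reluctant diene, since the adduct would cost it the stabilisation of its ring. It reasoned that the electron deficiency of partner B would help the climb. The forecaster assumed a mild driving force, and it expected that this would push the transition state toward the middle of the path.

Now to the calculation, and geometry comes before energy. How close are C4 and C1 at the saddle point? The optimised structure has C4-C1 measuring 1.94 Å at the transition state. On this length, the forecast of 2.12 Å for C4-C1 was 0.18 Å too long. And the other contact? There you find C8-C7 measuring 2.35 Å. The forecast of 2.48 Å for C8-C7 was 0.13 Å too long, which counts as a hit. For scale, the finished adduct shows C4-C1 measuring 1.56 Å at the product end of the path and C8-C7 measuring 1.58 Å.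

Lengths are one way of looking at a bond; bond orders are another. A word on terms is needed here: by bond order is meant the Wiberg bond order in the IAO basis, by charge the IAO charge, at B3LYP-D3(BJ)/def2-SVP. With that settled, the bond order of C8-C7 at the transition state, 0.29, is smaller than that of C4-C1, 0.54. What about the bonds inside the two partners? The computed structure carries C2-C3 with a bond order of 1.56 at the transition state and C1-C7 with a bond order of 1.34. You can also ask whether electrons have moved between the molecules, and the reply is that partner A has given up 0.16 e of charge at the transition state.

How far along the way does the saddle point stand? Counted bond by bond, C4-C1 stands at 56% of its change in bond order at the transition state, and C8-C7 stands at 32% of its change in bond order. On average the two forming bonds stand at 44% of their change in bond order. As to where that places the saddle point, the blind forecast that the transition state would be central holds: this is a central transition state.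

That leaves the energies, and you need the convention before any of them: the level is ωB97M-V/def2-TZVP//B3LYP-D3(BJ)/def2-SVP in the gas phase and the energies are given in electronic energy with zero-point energy, unless something else is named; a barrier is counted from the separated molecules. What does the adduct buy? The calculation finds a reaction energy of -10.0 kcal/mol in electronic energy with zero-point energy between the separate, relaxed molecules of the two sides at ωB97M-V/def2-TZVP//B3LYP-D3(BJ)/def2-SVP in the gas phase. What does it cost to bend the two molecules into their shapes at the saddle point? Here the electronic distortion energy of partner B at B3LYP-D3(BJ)/def2-SVP in the gas phase, 14.0 kcal/mol, is smaller than that of partner A, 20.6 kcal/mol. Against these costs stands an electronic interaction energy of -18.2 kcal/mol between the two distorted partners at the transition state at B3LYP-D3(BJ)/def2-SVP in the gas phase. At the level of the geometry this comes with a barrier of 16.3 kcal/mol in electronic energy above the separated molecules at B3LYP-D3(BJ)/def2-SVP in the gas phase. And the climb that was asked for? It comes out as a barrier of 21.6 kcal/mol in electronic energy with zero-point energy above the separated molecules at ωB97M-V/def2-TZVP//B3LYP-D3(BJ)/def2-SVP in the gas phase. Set side by side, the blind forecast of 21.0 kcal/mol for the barrier in electronic energy with zero-point energy above the separated molecules at ωB97M-V/def2-TZVP//B3LYP-D3(BJ)/def2-SVP in the gas phase was 0.6 kcal/mol too low, which counts as a hit.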